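`CC(=O)N(C)[c:1]1cc[c:9]([O:3][CH2:7][CH:6]=[CH2:11])[cH:8][cH:2]1`

A: Start with the groups as drawn. C9 of the ring carries O3, and O3 carries the allyl chain C7, C6, C11, with its double bond between C6 and C11. C8, next to C9, carries one hydrogen. C1, opposite C9 in the ring, carries a nitrogen with a methyl and an acetyl group.

B: And the step itself?

A: The step is `CC(=O)N(C)[c:1]1cc[c:9]([O:3][CH2:7][CH:6]=[CH2:11])[cH:8][cH:2]1>>CC(=O)N(C)[C:1]1=[CH:2][C@H:8]([CH2:11][CH:6]=[CH2:7])[C:9](=[O:3])C=C1`

A: The step drawn here, read from left to right, is a Claisen-type [3,3]-sigmatropic rearrangement of an allyl vinyl or allyl aryl ether, sulfide or amine.

B: Which bonds change in the drawing?

A: C8-C11 forms and O3-C7 breaks. C9-O3 rises to a double bond. C7-C6 rises to a double bond, and C6-C11 drops to a single bond. In the ring, C2-C1 rises to a double bond.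

B: What would one expect from these structures, with no numbers yet?

A: The forecaster reasoned that a boat arrangement would give up orbital overlap. It expected repulsion between C6 and the ring as well, so the barrier should stand above that of a chair.

B: And the sequence of the two bonds?

A: The forecaster reasoned that the oxygen lone pair would support the departing allyl fragment, so O3-C7 should break ahead of C8-C11. It expected C8-C11 to trail because that bond would cost the ring its aromatic character.

B: The position of the transition state, and the number of stages?

A: The dienone should be less stable than the ether, so the transition state should lie late. The forecaster expected a single concerted stage with no intermediate.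

B: Then to the path. What do the energies and bond orders refer to?

A: Unless the sentence names something else, read every energy as electronic energy at B3LYP-D3(BJ)/def2-SVP in the gas phase and every barrier as measured from the minimum at the reactant end of the path. The path computed for this step runs through the boat saddle point, though the chair is lower in energy. Bond orders are Wiberg bond orders in the IAO basis and charges are IAO charges.

B: Where do C8-C11 and O3-C7 stand near the start of the stretch?

A: Once 3% of the stretch of the path in which the bonds change lies behind, the electronic energy at B3LYP-D3(BJ)/def2-SVP in the gas phase has come to 15.8 kcal/mol above the minimum at the reactant end of the path; C8-C11 measures 2.70 Å (bond order 0.03), O3-C7 measures 1.53 Å (0.85).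

B: Where does the transition state lie?

A: The transition state lies at 56% of the stretch of the path in which the bonds change.

B: What do C8-C11 and O3-C7 look like there?

A: Once 56% of the stretch of the path in which the bonds change lies behind, the electronic energy at B3LYP-D3(BJ)/def2-SVP in the gas phase has come to 37.5 kcal/mol above the minimum at the reactant end of the path; C8-C11 measures 2.27 Å (bond order 0.34), O3-C7 measures 2.22 Å (0.24).

B: And its place on the way?

A: The blind forecast that the transition state would be late does not hold: early or late is judged here by the bond orders: on average the two forming and breaking bonds have come 56% of their way at the transition state (early under 40%, late over 60%), which makes it central; the place on the way, in per cent of the stretch, is a second measure.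

B: Do O3-C7 and C8-C11 change together or one after the other?

A: The blind forecast that O3-C7 would change before C8-C11 along the path holds: along the path O3-C7 changes before C8-C11. O3-C7 reaches half of its change at 36% of the stretch of the path in which the bonds change, and C8-C11 reaches half of its change at 65% of that stretch.

B: How many stages does the path have?

A: The blind forecast that the path would run in one stage holds: the path has a single stage.

B: How high is the saddle point?

A: The calculation gives a barrier that comes to 44.8 kcal/mol above the minimum at the reactant end of the path, in electronic energy at ωB97M-V/def2-TZVP//B3LYP-D3(BJ)/def2-SVP in the gas phase. Beside it stands a barrier that comes to 37.5 kcal/mol above the minimum at the reactant end of the path, in electronic energy at B3LYP-D3(BJ)/def2-SVP in the gas phase. The blind forecast of 36.5 kcal/mol for the barrier in electronic energy above the minimum at the reactant end of the path at B3LYP-D3(BJ)/def2-SVP in the gas phase turned out 1.0 kcal/mol too low, which counts as a hit.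

B: Where do C8-C11 and O3-C7 stand near the close of the stretch?

A: Once 98% of the stretch of the path in which the bonds change lies behind, the electronic energy at B3LYP-D3(BJ)/def2-SVP in the gas phase has come to 24.0 kcal/mol above the minimum at the reactant end of the path; C8-C11 measures 1.69 Å (bond order 0.86), O3-C7 measures 2.57 Å (0.02). The point at 98% of that stretch is not the path's end: its energy stands 11.5 kcal/mol above the minimum at the product end of the path. The step has a reaction energy of 12.5 kcal/mol between the minima at the two ends of the path, in electronic energy at B3LYP-D3(BJ)/def2-SVP in the gas phase.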